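What can be read off the drawing before any number is asked for? The reactant `C[N:9]([N:6](N)[N:7]=[O:8])[CH3:4]` is a chain of nitrogens. N9 carries two methyl groups, one of them C4. N9 is bonded to N6, which bears an amino group and the nitroso unit made of N7 and O8. The product `C/[N:9]=[N+:6](\N)[N:7]([O-:8])[CH3:4]` has the same atoms, with C4 bonded to N7. So C4-N9 breaks and C4-N7 forms. N6-N9 rises to a double bond, and N7-O8 drops to a single bond. In the product N6 is drawn with a positive formal charge and O8 with a negative one. The reacting atoms C4, N9, N6 and N7 close a ring of four at the saddle point.

What would one guess from this alone? A forecaster who saw only the structures reasoned that a methyl group shifting between two nitrogens has no cheap orbital arrangement. It reasoned that the carbon should hang between the two nitrogens on two stretched partial bonds. The forecaster thought the amino group on N6 and the oxygen would help with the developing charges, but it held that the short bridge would be costly all the same. The barrier was therefore expected to be high. The forecaster expected the charge-separated product to sit above the neutral reactant. From that the forecaster inferred a saddle point close to the product in character, so the new bond should be the shorter of the two. Measured in bond order, the breaking bond was nevertheless expected to have come further than the forming one.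

How long are the two contacts to C4? The calculation finds that C4-N7 at the transition state, 2.13 Å, is shorter than C4-N9, 2.23 Å. For the forming bond, the blind forecast of 2.05 Å for C4-N7 at the transition state came out 0.08 Å too short, which counts as a hit. For the breaking bond, the forecast of 2.20 Å for C4-N9 came out 0.03 Å too short, which counts as a hit.

Lengths alone do not say how much bonding there is, and a scale has to be fixed for that: the charges are IAO charges and the bond orders are of Wiberg's kind, in the IAO basis, at B3LYP-D3(BJ)/def2-SVP on the data set's geometries. The saddle point then shows C4-N7 with a bond order of 0.35 at the transition state and C4-N9 with a bond order of 0.42. On how far each has come: C4-N7 has made 35% of its change in bond order, and C4-N9 has made 59% of its change in bond order. On which of the two has come further: the blind forecast that C4-N9 would be further along than C4-N7 at the transition state holds: at the transition state, C4-N7 is less advanced than C4-N9. The mean tells where the saddle point stands between the two sides: on average the two forming and breaking bonds stand at 47% of their change in bond order at the transition state, and this is a central transition state. What of the two bonds that only change order? The calculation finds N6-N9 with a bond order of 1.13 at the transition state and N7-O8 with a bond order of 1.43. Does the migrating carbon carry positive charge? The calculation puts -0.30 e on C4, beside -0.34 e on N9 and 0.15 e on N7.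

Only now the energies, and the convention has to be known beforehand: unless something else is named, an energy here is an electronic energy at B3LYP-D3/TZVP in the gas phase, and a barrier is counted from the reactant as the data set optimised it on its own. The energies are the RGD1 data set's own, at B3LYP-D3/TZVP; the set assigned the saddle point to this reaction with a trained classifier and reports no path followed from it at a DFT level; bond orders and charges are ours, at B3LYP-D3(BJ)/def2-SVP on the data set's geometries. How high is the climb? The calculation gives a 69.8 kcal/mol barrier in electronic energy at B3LYP-D3/TZVP in the gas phase (above the reactant as the data set optimised it on its own). On that height, the blind forecast of 47.0 kcal/mol for the barrier in electronic energy at B3LYP-D3/TZVP in the gas phase (above the reactant as the data set optimised it on its own) came out 22.8 kcal/mol too low. How do the two sides compare? The calculation gives a reaction energy of 23.9 kcal/mol in electronic energy at B3LYP-D3/TZVP in the gas phase (between the molecules of the two sides, each as the data set optimised it on its own). For the way back the calculation gives a reverse barrier of 45.9 kcal/mol in electronic energy at B3LYP-D3/TZVP in the gas phase (above the product as the data set optimised it on its own).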